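Reading `C=C[C:8]#[N+:1][O-:3].COC(=O)[C:7]#[C:6]C(F)(F)F>>C=C[c:8]1[n:1][o:3][c:7](C(=O)OC)[c:6]1C(F)(F)F`, I have two bonds to make, C8-C6 and O3-C7, and none to break outright. Every pair of atoms joined on the left of the arrow stays joined on the right.

The partner `C=C[C:8]#[N+:1][O-:3]` is a nitrile oxide with a vinyl group on C8. Its working part is the chain of C8, N1 and O3, with C8-N1 drawn as a triple bond, a formal plus charge on N1 and a formal minus charge on O3. The other partner, `COC(=O)[C:7]#[C:6]C(F)(F)F`, is an alkyne with a different group at each end: C7 carries the ester group and C6 carries the trifluoromethyl group.

The two ends of the chain, C8 and O3, have to meet the two alkyne carbons. In the step as drawn, C8 pairs with C6 and O3 pairs with C7. The opposite pairing gives the isomer with the ester and trifluoromethyl groups swapped, and that is a different step from this one.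

The product `C=C[c:8]1[n:1][o:3][c:7](C(=O)OC)[c:6]1C(F)(F)F` is an isoxazole. Its ring as drawn has five atoms: O3, N1, C8, C6 and C7. C8 keeps the vinyl group, C6 keeps the trifluoromethyl group and C7, the ring neighbour of O3, keeps the ester group. C8-N1 and C6-C7 are triple bonds on the left of the arrow and ring bonds on the right, and the formal charges on N1 and O3 are gone.

Nothing leaves in this step: every atom of both partners ends up in the one product, with no by-product to clear out at workup. At the saddle point the reacting atoms form a ring of five atoms.

How high is that pass? Each number in a solvent rests on single points at the gas-phase geometries, in electronic energy at B3LYP-D3(BJ)/def2-SVP, and is set against the gas phase; the barrier is counted from the complex of the two partners; up to 0.5 kcal/mol counts as about the same. The calculation gives this ring closure a barrier of 13.6 kcal/mol in the gas phase. For acetonitrile, the conductor-like model raises the barrier by 0.3 kcal/mol; SMD raises it by 0.7 kcal/mol: the first counts as about the same as in the gas phase. For toluene, the conductor-like model raises the barrier by 0.2 kcal/mol; SMD raises it by 0.8 kcal/mol: the first counts as about the same as in the gas phase. In the conductor-like model the barrier comes out about the same in acetonitrile and in toluene: 0.1 kcal/mol apart. The charges are IAO charges. The labelled atoms are C8, N1 and O3 of the nitrile oxide and C7 and C6 of the alkyne; at them C8-C6 and O3-C7 form, while C8-N1, C6-C7 and N1-O3 change in bond order. At the transition state the labelled atoms bear about as much charge, signs aside, as at the reactant end of the path. Of every 100 steps computed alike whose labelled atoms bear about as much charge, signs aside, at the transition state, acetonitrile in the conductor-like model lowers the barrier in 51, leaves it about the same in 33 and raises it in 16: this step is one of the 33 with about the same barrier; in SMD acetonitrile raises this step's barrier.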